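Question: in the step `C[N+:1](C)(C)[N-:3][C:5](=[O:6])[C:9]1(C(=O)C(F)(F)F)CC1>>C[N:1](C)C.O=C(C(F)(F)F)[C:9]1([N:3]=[C:5]=[O:6])CC1`, which bonds are made and broken, and what are the molecules on each side of the arrow?

One bond has to be made and two have to be broken: C9-N3 forms, C9-C5 breaks and N3-N1 breaks. As drawn, from left to right, this step is a Curtius-type rearrangement of an N-acyl aminimide, the carbon group passing from the acyl carbon to nitrogen as the tertiary amine leaves.

On the left stands one molecule, `C[N+:1](C)(C)[N-:3][C:5](=[O:6])[C:9]1(C(=O)C(F)(F)F)CC1`. It is neutral overall and carries two formal charges on neighbouring atoms: plus on N1 and minus on N3. N1 bears three methyl groups besides its bond to N3. N3 has two bonds, one to N1 and one to C5. C5 is a carbonyl carbon, double-bonded to O6 and joined to C9. The molecule contains a three-membered carbon ring with two methylene groups. C9 is the third ring member, and its two bonds outside the ring go to C5 and to a second carbonyl carbon, which bears a trifluoromethyl group.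

On the right stand two molecules. One is trimethylamine, `C[N:1](C)C`, built from N1 and its three methyl groups. The other, `[O:6]=[C:5]=[N:3][C:9]1(C(=O)C(F)(F)F)CC1`, is an isocyanate. Both formal charges of the left side are gone on the right. N3 is now bonded to the ring atom C9 and to C5, and C5-N3 rises to a double bond. C5 has two neighbours, N3 and O6, each joined to it by a double bond.

A reaction energy is the difference between the separate, relaxed molecules of the two sides; all energies are electronic energies in the gas phase; the geometries come from B3LYP-D3(BJ)/def2-SVP and stay the same at both levels. At B3LYP/def2-SVP this step's reaction energy is -18.5 kcal/mol; at B3LYP-D3(BJ)/def2-SVP it is -9.6 kcal/mol: a shift of +8.9 kcal/mol. Within the class, over 33 counted steps, the shift has its median at +7.6 kcal/mol; +7.3 kcal/mol to +8.0 kcal/mol holds eight of ten; this step is among those counted and lies over that span. For a further step of this class, the class's rule gives that step's reaction energy at B3LYP-D3(BJ)/def2-SVP as the one at B3LYP/def2-SVP plus 7.6 kcal/mol, give or take 0.4 kcal/mol (how far that span reaches from its median); the margin tells how well the one level can stand in for the other in this class, not how accurate either is. Applied to this step, the rule turns -18.5 kcal/mol into -10.9 kcal/mol (plus 7.6 kcal/mol); at B3LYP-D3(BJ)/def2-SVP the calculation gives -9.6 kcal/mol; the difference, 1.3 kcal/mol, is outside the margin; the rule aside, 8.9 kcal/mol separates the value at B3LYP/def2-SVP from the value at B3LYP-D3(BJ)/def2-SVP.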